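`C=CC[N+:8](=[CH2:6])[O-:4].c1ccc([C:1]#[CH:5])nc1`

Two bonds have to be made: C6-C5 forms, joining the methylene carbon of `C=CC[N+:8](=[CH2:6])[O-:4]` to the terminal alkyne carbon of `c1ccc([C:1]#[CH:5])nc1`, and O4-C1 forms, joining the oxygen that carries the formal negative charge to the alkyne carbon that bears the pyridyl ring. No bond is broken outright. In the drawn structures C6-N8 drops to a single bond, and C5-C1 is a triple bond in the alkyne and a double bond in the product. The product `C=CC[N:8]1[CH2:6][CH:5]=[C:1](c2ccccn2)[O:4]1` holds a ring of five members, made up of N8, C6, C5, C1 and O4, with the allyl group still on N8 and the pyridyl group still on C1. In the first partner C6, N8 and O4 stand in a row, with the formal positive charge on N8, so the two atoms that make the new bonds are the two ends of a chain of three atoms. In the second partner C5 and C1 are direct neighbours. At the transition state the reacting atoms form a ring of five atoms.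

Several things are open. Where on the path does the transition state lie? How high is the barrier? Do the carbon-carbon contact and the oxygen-carbon contact close as a pair, or one after the other?

Two conventions are needed to follow the path: by bond order is meant the Wiberg bond order in the IAO basis, by charge the IAO charge, and barriers are counted from the complex of the two partners; unless something else is named they are given in electronic energy, in the gas phase, at B3LYP-D3(BJ)/def2-SVP.

The place to begin is the reactant end, and the things to look at there are the two gaps between the partners, from C6 to C5 and from O4 to C1. In the calculation, at 3% of the stretch of the path in which the bonds change the electronic energy at B3LYP-D3(BJ)/def2-SVP in the gas phase is 5.1 kcal/mol above the complex of the two partners, with C6-C5 at 2.57 Å (bond order 0.08), O4-C1 at 2.56 Å (0.06).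

The next matter is the top of the profile and its position. According to the computed path, the transition state comes at 32% of the stretch of the path in which the bonds change. The climb to that saddle point comes out as an 11.3 kcal/mol barrier in electronic energy above the complex of the two partners at B3LYP-D3(BJ)/def2-SVP in the gas phase. A single-point energy on the same geometries gives a 15.9 kcal/mol barrier in electronic energy above the complex of the two partners at ωB97M-V/def2-TZVP//B3LYP-D3(BJ)/def2-SVP in the gas phase.

Beyond the saddle point the same two contacts are worth a second look, now on the product side, where the ring of the product takes its shape and the carbon end can be held against the oxygen end. There, at 76% of the stretch of the path in which the bonds change the electronic energy at B3LYP-D3(BJ)/def2-SVP in the gas phase is 12.3 kcal/mol below the complex of the two partners, with C6-C5 at 1.56 Å (bond order 0.94), O4-C1 at 1.82 Å (0.67).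

What remains is the question of sequence for the two new bonds. As for that, along the path C6-C5 changes before O4-C1.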